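In `COC(=O)Oc1cc[c:3]([O:9][C:5](SC)=[S:1])cc1>>COC(=O)Oc1cc[c:3]([S:1][C:5](SC)=[O:9])cc1`, the bond C3-S1 has to form and the bond C3-O9 has to break. The step drawn here, read from left to right, is a 1,3 shift of an aryl group from oxygen to sulfur in O-aryl thiono compounds. The aryl ring is six-membered and carries a methyl carbonate group on the carbon across from C3, and that group stands unchanged on both sides of the arrow. So does the methylthio group on C5. The drawing also changes the bonds around C5: O9-C5 rises to a double bond and C5-S1 drops to a single bond. C5 stays bonded to both O9 and S1, and the aryl group passes from the one atom to the other. The saddle point between the two minima and the minima themselves were optimised at B3LYP-D3(BJ)/def2-SVP, and each other level is a single-point energy on those structures. How high does the saddle point lie above the reactant? How far does that number differ from level to level on the same structures? And what separates the two ends of the path?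

Unless something else is named, an energy here is an electronic energy at B3LYP-D3(BJ)/def2-SVP in the gas phase and a barrier is counted from the reactant at its lowest located minimum. For this aryl shift, the calculation finds a barrier of 40.9 kcal/mol at B3LYP-D3(BJ)/def2-SVP in the gas phase, in electronic energy, above the reactant at its lowest located minimum. Single points on the same saddle point and reactant give a barrier of 41.9 kcal/mol at PBE0-D3(BJ)/def2-SVP//B3LYP-D3(BJ)/def2-SVP in the gas phase, in electronic energy, above the reactant at its lowest located minimum. The third level in the series yields a barrier of 42.7 kcal/mol at ωB97X-D/def2-TZVP//B3LYP-D3(BJ)/def2-SVP in the gas phase, in electronic energy, above the reactant at its lowest located minimum.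

Now the two ends of the path, with the saddle point left aside. Between the aryl thiono compound and the carbonyl compound on the right of the arrow stands a -13.8 kcal/mol reaction energy at B3LYP-D3(BJ)/def2-SVP in the gas phase, in electronic energy, between the reactant and the product, each at its lowest located minimum. Single points on the same two minima give a -14.0 kcal/mol reaction energy at PBE0-D3(BJ)/def2-SVP//B3LYP-D3(BJ)/def2-SVP in the gas phase, in electronic energy, between the reactant and the product, each at its lowest located minimum. The third level in the series yields a -15.9 kcal/mol reaction energy at ωB97X-D/def2-TZVP//B3LYP-D3(BJ)/def2-SVP in the gas phase, in electronic energy, between the reactant and the product, each at its lowest located minimum.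

What separates the barrier at the third level from the barrier at the level on which the structures were optimised? With B3LYP-D3(BJ)/def2-SVP as the reference, ωB97X-D/def2-TZVP//B3LYP-D3(BJ)/def2-SVP gives a barrier, counted from the reactant at its lowest located minimum, that is 1.8 kcal/mol higher, in electronic energy in the gas phase.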